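A phenyl ring and a para-fluorophenyl ring stand at the two ends of the reacting chain of atoms in `Fc1ccc(/[N:8]=[CH:9]/[O:5][c:4]2ccccc2)cc1>>Fc1ccc([N:8]([CH:9]=[O:5])[c:4]2ccccc2)cc1`.

The step drawn here, read from left to right, is a Chapman rearrangement.

What is the reactant? It is an aryl formimidate, a single molecule built around C9. This carbon bears one hydrogen, a double bond to N8 and a single bond to O5.

What sits on the two heteroatoms? O5 links C9 to C4, a ring carbon of the phenyl group, and that ring carries no substituent: both ring neighbours of C4 bear hydrogen. N8 links C9 to the para-fluorophenyl ring, whose fluorine stands on the ring carbon opposite the one bonded to N8. Each of the two heteroatoms therefore has two neighbours as drawn, and the reacting chain runs C4, O5, C9, N8.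

Which bonds change? Four bonds among these four atoms are involved, and they close the chain on itself at its two ends. C4-O5 breaks. C4-N8 is the new bond. O5-C9 rises to a double bond, and C9-N8 drops to a single bond.

Which parts of the molecule stay out of these changes? The fluorine and the carbons of its ring appear in none of them, and neither does the hydrogen on C9. C4 remains a member of the phenyl ring throughout.

What is new in the product? The product, `[O:5]=[CH:9][N:8]([c:4]1ccccc1)c1ccc(F)cc1`, is an isomer of the reactant and a formamide: N8 now bears two aryl rings and the formyl carbon C9, and C9 bears O5 as its carbonyl oxygen.

Counted from the reactant at its lowest located minimum; in this class one molecule passes through the saddle point; all at B3LYP-D3(BJ)/def2-SVP, geometries and harmonic frequencies too, as an ideal gas at 298.15 K and 1 atm.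

The Gibbs free energy of activation is the electronic barrier plus the changes in zero-point energy and thermal enthalpy, plus the entropy term, which is minus the temperature times the change in entropy.

The barrier goes from 44.8 kcal/mol in electronic energy to 43.4 kcal/mol in free energy: by -1.4 kcal/mol.

127 reactions counted for the class: a median correction of -1.0 kcal/mol, four in five between -1.7 kcal/mol and -0.5 kcal/mol; here it lies inside that range.

What to try on a further reaction of the class: take off 1.0 kcal/mol, allow a margin of 0.7 kcal/mol; at least four cases in five stayed inside that.

What the median correction gives here, 43.8 kcal/mol, misses the computed 43.4 kcal/mol by 0.4 kcal/mol: inside the margin.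

How often such an estimate holds was counted on some computed cases of the class; for further cases it may hold less often.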